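A: In `C[C@@:1]1(c2cccc(Cl)c2)[CH2:5][C:2](=O)[O:4]1`, C1 carries a methyl group and a meta-chlorophenyl ring besides O4 and C5. The ring holds four atoms, three carbons and one oxygen. C5 is a methylene group between C1 and C2. C2 carries the carbonyl oxygen and is bonded to O4.

B: Which bonds can go?

A: Two pairs of ring bonds, and each pair gives a path. One path is `C[C@:1]1(c2cccc(Cl)c2)[CH2:5][C:2](=O)[O:4]1>>C[C:1](c1cccc(Cl)c1)=[O:4].O=[C:2]=[CH2:5]`, the loss of a ketene. There C5-C1 breaks and O4-C2 breaks, C5-C2 rises to a double bond and C1-O4 rises to a double bond. The products are the ketone `CC(=O)c1cccc(Cl)c1` and the ketene `C=C=O`. The other path is `C[C@@:1]1(c2cccc(Cl)c2)[CH2:5][C:2](=O)[O:4]1>>C[C:1](c1cccc(Cl)c1)=[CH2:5].O=[C:2]=[O:4]`, the loss of carbon dioxide. There C5-C2 breaks and C1-O4 breaks, C5-C1 rises to a double bond and O4-C2 rises to a double bond. That leaves the alkene `C=C(C)c1cccc(Cl)c1` beside `O=C=O`. The paths are drawn from mirror-image forms of the reactant, but either enantiomer can take either path.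

B: What would one expect from the structures alone?

A: The forecaster reasoned that the substitution at C1 would decide the matter. It reasoned that stretching C1-O4 would be strongly assisted. The forecaster thought that positive charge developing at C1 would spread into the aryl ring and draw help from the methyl group. O4 should take the negative charge on a carboxylate-like fragment. The forecaster judged that the alkene would be conjugated with the aryl ring and that carbon dioxide would be an exceptionally stable fragment.

B: And the ketene path?

A: The forecaster argued that C5-C1 would lack that polarisation toward a stabilised cation. It reasoned that O4-C2 would be an ester bond with partial double-bond character. It mistakenly held that benzylic substitution should help neither cleavage, though C5-C1 is itself a benzylic bond, whose cleavage the aryl ring can assist. Ketene should be a much higher-energy fragment than carbon dioxide. The forecaster expected that the loss of carbon dioxide path would have the lower barrier. The forecaster guessed a size for the gap as well. The level is ωB97M-V/def2-TZVP//B3LYP-D3(BJ)/def2-SVP in the gas phase and the energies are given in electronic energy, unless something else is named; a barrier is counted from the reactant at its lowest located minimum. The blind forecast that the loss of carbon dioxide path would have the lower barrier holds: the barrier in electronic energy above the reactant at its lowest located minimum at ωB97M-V/def2-TZVP//B3LYP-D3(BJ)/def2-SVP in the gas phase on the loss of carbon dioxide path, 38.2 kcal/mol, is lower than that on the loss of a ketene path, 54.5 kcal/mol. As for the size of the gap, the blind forecast of 12.0 kcal/mol for the gap by which the loss of carbon dioxide path would lie below the other, both barriers taken in electronic energy above the reactant at its lowest located minimum at ωB97M-V/def2-TZVP//B3LYP-D3(BJ)/def2-SVP in the gas phase, came out 4.3 kcal/mol too small.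

B: What does the ketene path look like at its transition state?

A: The bond orders are of Wiberg's kind, in the IAO basis, at B3LYP-D3(BJ)/def2-SVP. The optimised structure has 2.42 Å for C5-C1 and 1.61 Å for O4-C2 at the transition state of the loss of a ketene path. C5-C1 has covered 70% of the way to its product bond order, and O4-C2 has covered 42% of the way to its product bond order.

B: And the loss of carbon dioxide path?

A: Its transition state shows 1.70 Å for C5-C2 and 2.27 Å for C1-O4 at the transition state of the loss of carbon dioxide path. C5-C2 has covered 31% of the way to its product bond order, and C1-O4 has covered 84% of the way to its product bond order.

B: Where do the two barriers leave the paths, counted from the common zero?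

A: In the calculation, the barrier in electronic energy above the reactant at its lowest located minimum at ωB97M-V/def2-TZVP//B3LYP-D3(BJ)/def2-SVP in the gas phase of the loss of a ketene path lies 16.3 kcal/mol above that of the loss of carbon dioxide path. The loss of carbon dioxide path is favoured over the loss of a ketene path, of the paths computed.

B: What sets the two transition states apart?

A: Start with the place on the path: the transition state is central in both paths.

B: And which bond has moved on in each?

A: C5-C1 is further along than O4-C2 at the transition state of the loss of a ketene path, and at the transition state of the loss of carbon dioxide path, C5-C2 is less advanced than C1-O4.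

B: Each path ends in two separate molecules. How do the two sides compare?

A: Computed for the whole step, the reaction energy in electronic energy between the separate, relaxed molecules of the two sides at ωB97M-V/def2-TZVP//B3LYP-D3(BJ)/def2-SVP in the gas phase on the loss of carbon dioxide path, -7.1 kcal/mol, is lower than that on the loss of a ketene path, 26.9 kcal/mol.

B: And with the energies of the geometry optimisation?

A: The calculation finds that the barrier in electronic energy above the reactant at its lowest located minimum at B3LYP-D3(BJ)/def2-SVP in the gas phase on the loss of carbon dioxide path, 31.5 kcal/mol, is lower than that on the loss of a ketene path, 47.6 kcal/mol.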